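`CC(=O)/[CH:8]=[N+:9](/C)[O-:7].O=C[CH:4]=[CH2:2]`

Two bonds have to be made in this step: C8-C4 forms and O7-C2 forms. The partners are `CC(=O)/[CH:8]=[N+:9](/C)[O-:7]` and `O=C[CH:4]=[CH2:2]`. In the former, C8 and O7 both sit on N9, so the two new bonds tie its ends to the two alkene carbons of the latter. The drawn structures show that C8-N9 drops to a single bond and C4-C2 drops to a single bond, and the result is the five-membered ring of `CC(=O)[C@H:8]1[N:9](C)[O:7][CH2:2][C@H:4]1C=O`. At the saddle point the reacting atoms form a ring of five atoms, in the exo arrangement.

How high is this one saddle point, and how does the answer depend on what is being counted? A convention comes before any value: barriers are counted from the separated molecules; unless something else is named they are given in electronic energy, in the gas phase, at ωB97M-V/def2-TZVP//B3LYP-D3(BJ)/def2-SVP. Under that convention the calculation gives a barrier in electronic energy above the separated molecules at ωB97M-V/def2-TZVP//B3LYP-D3(BJ)/def2-SVP in the gas phase that comes to 10.1 kcal/mol.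

The kind of energy is taken up next, beginning with the vibrational ground state. Including it leads to a barrier in electronic energy with zero-point energy above the separated molecules at ωB97M-V/def2-TZVP//B3LYP-D3(BJ)/def2-SVP in the gas phase that comes to 11.8 kcal/mol. The thermal step beyond that yields a barrier in enthalpy above the separated molecules at ωB97M-V/def2-TZVP//B3LYP-D3(BJ)/def2-SVP in the gas phase that comes to 11.0 kcal/mol. What does the passage to free energy do? For this pair of molecules, going from electronic energy to free energy (harmonic, 1 atm) at B3LYP-D3(BJ)/def2-SVP in the gas phase raises the barrier, counted from the separated molecules, by 14.9 kcal/mol. The corresponding computed value is a barrier in free energy (harmonic, 1 atm) above the separated molecules at ωB97M-V/def2-TZVP//B3LYP-D3(BJ)/def2-SVP in the gas phase that comes to 25.0 kcal/mol.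

Soft vibrations can be handled in another way. In the treatment after Grimme, the entropy of each vibration is placed between that of a harmonic oscillator and that of a free rotor, closer to the rotor the softer the vibration, while zero-point energy and enthalpy remain harmonic. With it the optimised structures give a barrier in free energy (low modes after Grimme, 1 atm) above the separated molecules at ωB97M-V/def2-TZVP//B3LYP-D3(BJ)/def2-SVP in the gas phase that comes to 25.2 kcal/mol. Changing the standard state as well leaves a barrier in free energy (low modes after Grimme, 1 M) above the separated molecules at ωB97M-V/def2-TZVP//B3LYP-D3(BJ)/def2-SVP in the gas phase that comes to 23.3 kcal/mol.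

What do other levels return on the same structures? Side by side, on the geometries optimised at B3LYP-D3(BJ)/def2-SVP, the saddle point's and those of the minima on both sides, the barrier in electronic energy above the separated molecules in the gas phase comes to 5.5 kcal/mol at B3LYP-D3(BJ)/def2-SVP, 8.3 kcal/mol at M06-2X/6-311+G(d,p), 5.6 kcal/mol at M06-2X/6-31G(d), 4.1 kcal/mol at PBE0-D3(BJ)/def2-SVP and 10.1 kcal/mol at ωB97M-V/def2-TZVP. Against the geometry's own level, going from B3LYP-D3(BJ)/def2-SVP to M06-2X/6-311+G(d,p)//B3LYP-D3(BJ)/def2-SVP, in electronic energy in the gas phase, raises the barrier, counted from the separated molecules, by 2.8 kcal/mol. With the other basis set of that functional, going from B3LYP-D3(BJ)/def2-SVP to M06-2X/6-31G(d)//B3LYP-D3(BJ)/def2-SVP, in electronic energy in the gas phase, moves the barrier, counted from the separated molecules, by 0.1 kcal/mol, which counts as about the same. For the remaining functional, going from B3LYP-D3(BJ)/def2-SVP to PBE0-D3(BJ)/def2-SVP//B3LYP-D3(BJ)/def2-SVP, in electronic energy in the gas phase, lowers the barrier, counted from the separated molecules, by 1.5 kcal/mol.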